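As drawn in `[N-:3]=[N+:7]=[O:4].Brc1ccc([C:9]#[CH:2])cc1>>Brc1ccc(-[c:9]2[o:4][n:7][n:3][cH:2]2)cc1`, the alkyne carbon C9 carries a para-bromophenyl ring and its neighbour C2 carries a hydrogen. In the other partner the central nitrogen N7 stands between the terminal nitrogen N3 and the oxygen O4, with a formal positive charge on N7 and a formal negative charge on N3. The step drawn here, read from left to right, is a 1,3-dipolar cycloaddition of nitrous oxide to an alkyne. Two bonds form, O4-C9 and N3-C2, so the oxygen is joined to the carbon bearing the aryl ring and the terminal nitrogen to the carbon bearing the hydrogen. The product carries a five-membered ring of one oxygen, two nitrogens and two carbons, with the bromophenyl group still attached.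

From these structures the forecaster reasoned that nitrous oxide was a reluctant dipole, closed-shell and strongly bound. It should have to bend in the transition state, and that bending should cost energy before the new bonds repaid it. The forecaster judged the para-bromophenyl group a weak activator of the alkyne. The forecaster thought that the aryl group and the forming ring should still help the barrier somewhat. The forecaster reasoned that two pi bonds and the strong bonding in the dipole would be traded for two new sigma bonds and a five-membered heterocycle. The forecaster expected the weak oxygen-nitrogen bond and the adjacent nitrogen-nitrogen bond to hold the energy released in check.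

The saddle point of this step can be quoted as several numbers, each correct for its own convention. The setting, unless another is named: electronic energy, ωB97M-V/def2-TZVP//B3LYP-D3(BJ)/def2-SVP, the gas phase, with a barrier measured from the separated molecules. In that convention the calculation places the saddle point at a 29.1 kcal/mol barrier above the separated molecules, in electronic energy at ωB97M-V/def2-TZVP//B3LYP-D3(BJ)/def2-SVP in the gas phase. The blind forecast of 28.0 kcal/mol for the barrier in electronic energy above the separated molecules at ωB97M-V/def2-TZVP//B3LYP-D3(BJ)/def2-SVP in the gas phase was 1.1 kcal/mol too low, which counts as a hit.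

Zero-point energy is the vibrational energy that a molecule retains even at absolute zero. Once it is counted, the climb comes out as a 29.6 kcal/mol barrier above the separated molecules, in electronic energy with zero-point energy at ωB97M-V/def2-TZVP//B3LYP-D3(BJ)/def2-SVP in the gas phase. For the enthalpy the figure is a 29.0 kcal/mol barrier above the separated molecules, in enthalpy at ωB97M-V/def2-TZVP//B3LYP-D3(BJ)/def2-SVP in the gas phase. The harmonic treatment then yields a 39.4 kcal/mol barrier above the separated molecules, in free energy (harmonic, 1 atm) at ωB97M-V/def2-TZVP//B3LYP-D3(BJ)/def2-SVP in the gas phase. The barrier, counted from the separated molecules, rises by 10.3 kcal/mol when free energy (harmonic, 1 atm) takes the place of electronic energy at B3LYP-D3(BJ)/def2-SVP in the gas phase. Treating the low modes after Grimme yields a 40.1 kcal/mol barrier above the separated molecules, in free energy (low modes after Grimme, 1 atm) at ωB97M-V/def2-TZVP//B3LYP-D3(BJ)/def2-SVP in the gas phase. A change of standard state gives a 37.5 kcal/mol barrier above the separated molecules, in free energy (harmonic, 1 M) at ωB97M-V/def2-TZVP//B3LYP-D3(BJ)/def2-SVP in the gas phase. The same standard state with the Grimme treatment gives a 38.3 kcal/mol barrier above the separated molecules, in free energy (low modes after Grimme, 1 M) at ωB97M-V/def2-TZVP//B3LYP-D3(BJ)/def2-SVP in the gas phase.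

The method can be varied as well, on unchanged structures. With the saddle point and the minima on both sides kept as optimised at B3LYP-D3(BJ)/def2-SVP, the barrier in electronic energy above the separated molecules in the gas phase comes to 23.2 kcal/mol at B3LYP-D3(BJ)/def2-SVP, 25.3 kcal/mol at B3LYP/6-31G(d), 26.1 kcal/mol at PBE0-D3(BJ)/def2-TZVP and 29.1 kcal/mol at ωB97M-V/def2-TZVP. Taken singly, set against B3LYP-D3(BJ)/def2-SVP, B3LYP/6-31G(d)//B3LYP-D3(BJ)/def2-SVP raises the barrier, counted from the separated molecules, by 2.1 kcal/mol; both barriers are in electronic energy in the gas phase. Likewise, set against B3LYP-D3(BJ)/def2-SVP, PBE0-D3(BJ)/def2-TZVP//B3LYP-D3(BJ)/def2-SVP raises the barrier, counted from the separated molecules, by 2.9 kcal/mol; both barriers are in electronic energy in the gas phase.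

The path ends in the product. The calculation has a reaction energy of -43.5 kcal/mol between the minima at the two ends of the path, in electronic energy at ωB97M-V/def2-TZVP//B3LYP-D3(BJ)/def2-SVP in the gas phase. The geometry's own level has a reaction energy of -41.8 kcal/mol between the minima at the two ends of the path, in electronic energy at B3LYP-D3(BJ)/def2-SVP in the gas phase. The calculation also has a reaction energy of -46.0 kcal/mol between the separate, relaxed molecules of the two sides, in electronic energy at ωB97M-V/def2-TZVP//B3LYP-D3(BJ)/def2-SVP in the gas phase. The blind forecast of -30.0 kcal/mol for the reaction energy in electronic energy between the separate, relaxed molecules of the two sides at ωB97M-V/def2-TZVP//B3LYP-D3(BJ)/def2-SVP in the gas phase was 16.0 kcal/mol too high.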